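`OC[C:6](/[CH:8]=[CH:3]\[CH:9]=[CH2:4])=[CH2:7]>>OC[C:6]1=[CH:8][CH:3]=[CH:9][CH2:4][CH2:7]1`

`C[Si](C)(C)C[C:6](/[CH:8]=[CH:3]\[CH:9]=[CH2:4])=[CH2:7]>>C[Si](C)(C)C[C:6]1=[CH:8][CH:3]=[CH:9][CH2:4][CH2:7]1`

Read from left to right, both reactions drawn here are of one class: each is a 6 pi electrocyclic ring closure.

The two structures differ in one group: the hydroxymethyl member has a hydroxymethyl group on C6, and the (trimethylsilyl)methyl member has a (trimethylsilyl)methyl group at that same carbon. Everything else in the drawings is common to both. Each reactant is an open-chain triene: six carbons run in the sequence C7, C6, C8, C3, C9, C4, with double bonds at C6-C7, C3-C8 and C4-C9, and both ends of the chain, C4 and C7, are methylene carbons. The one new bond in both reactions is C4-C7, which forms between those two ends and closes the ring. No bond breaks outright as drawn. The double bonds are redistributed in the same step: C6-C7, C3-C8 and C4-C9 each drop to a single bond, while C8-C6 and C9-C3 each rise to a double bond. The varied group is on C6, an inner atom of the chain, next to C7, which carries the new bond. Each product holds a six-membered carbon ring with two double bonds. There, the group stays on C6, now a ring atom doubly bonded to C8 and singly bonded to C7.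

Either member's barrier starts from the reactant at its lowest located minimum; no structure is optimised anew for either level: the geometries are those of B3LYP-D3(BJ)/def2-SVP; two barriers that lie 1.0 kcal/mol or less apart count as too close to call; every barrier below is an electronic energy in the gas phase.

At B3LYP-D3(BJ)/def2-SVP the calculation gives 26.0 kcal/mol for the hydroxymethyl member and 23.4 kcal/mol for the (trimethylsilyl)methyl member; the gap is 2.6 kcal/mol, and the lower barrier is the (trimethylsilyl)methyl member's.

At ωB97M-V/def2-TZVP, the hydroxymethyl member has a barrier of 27.8 kcal/mol and the (trimethylsilyl)methyl member one of 27.0 kcal/mol, a gap of 0.8 kcal/mol: too close to call.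

Going from B3LYP-D3(BJ)/def2-SVP to ωB97M-V/def2-TZVP, the barrier of the hydroxymethyl member moves by +1.8 kcal/mol, that of the (trimethylsilyl)methyl member by +3.6 kcal/mol; taken as the (trimethylsilyl)methyl member's barrier less the hydroxymethyl member's, the gap is -2.6 kcal/mol at B3LYP-D3(BJ)/def2-SVP and -0.8 kcal/mol at ωB97M-V/def2-TZVP, a move of 1.8 kcal/mol.

Taking the counted pairs of the class together, 108 pairs of 88 reactions, the sizes of the moves have these medians: 2.4 kcal/mol for a barrier, 0.7 kcal/mol for a gap; for eight of ten gaps the move is 1.4 kcal/mol or less; counted over the 74 pairs whose gap is called at B3LYP-D3(BJ)/def2-SVP: the same order at ωB97M-V/def2-TZVP in 47, the other order in none, too close to call in 27; this pair is one of those counted.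

Should a further pair of this class come up, the gap at B3LYP-D3(BJ)/def2-SVP carries over to ωB97M-V/def2-TZVP as it is, within 1.4 kcal/mol in eight cases of ten; a single barrier is another matter: its median move, 2.4 kcal/mol, is at least twice the gap's, 0.7 kcal/mol; these numbers leave aside how near either level comes to the truth.

This pair's own move of the gap, 1.8 kcal/mol, lies beyond the 1.4 kcal/mol of eight in ten; the order of the two is called at B3LYP-D3(BJ)/def2-SVP and too close to call at ωB97M-V/def2-TZVP.

How often such an estimate holds was counted on some computed cases of the class; for further cases it may hold less often.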